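`C[C:3]([N+](=O)[O-])=[CH2:4].O=[N+]([O-])c1cccc([C:6](=[O:8])[O:1][OH:7])c1>>C[C@@:3]1([N+](=O)[O-])[CH2:4][O:7]1.O=[N+]([O-])c1cccc([C:6]([OH:8])=[O:1])c1`

`C[C:3](C)=[CH2:4].O=[N+]([O-])c1cccc([C:6](=[O:8])[O:1][OH:7])c1>>C[C:3]1(C)[CH2:4][O:7]1.O=[N+]([O-])c1cccc([C:6]([OH:8])=[O:1])c1`

Read from left to right, both reactions drawn here are of one class: each is an epoxidation of an alkene by a peracid (the Prilezhaev reaction).

One group differs: C3 of the alkene carries a nitro group in the nitro member and a methyl group in the methyl member. The changed group sits directly on C3, an atom that gains a bond. C3 bears one further methyl group in either member, and C4 is a bare methylene end. The alkene of the nitro member is a nitropropene; that of the methyl member is isobutene.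

The oxidant is one peracid for both: a benzene ring with the peroxy acid group on one ring carbon and a nitro group of its own meta to it. That ring nitro group is not the varied group. C6 is the carbonyl carbon, O8 the carbonyl oxygen, O1 the peroxy oxygen bonded to C6, O7 the peroxy oxygen bonded to O1, and H7 is bonded to O7.

O7 passes to the alkene: C4-O7 and C3-O7 form, and O7-O1 breaks. H7 passes to the carbonyl oxygen: O7-H7 breaks and H7-O8 forms. In the drawings, C4-C3 drops to a single bond, C6-O8 drops to a single bond, and O1-C6 rises to a double bond.

The alkene becomes an epoxide, a three-membered ring of two carbons and one oxygen. In the nitro member the epoxide carbon C3 carries the nitro group and a methyl group; in the methyl member it carries two methyl groups. The peracid becomes the carboxylic acid, its ring nitro group untouched.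

A barrier means, for both members, the height above the separated molecules; the geometries come from B3LYP-D3(BJ)/def2-SVP for both kinds of energy, the harmonic frequencies from the same level; every barrier below is computed at B3LYP-D3(BJ)/def2-SVP in the gas phase; a gap is called only where it is larger than 1.0 kcal/mol; for the free energies every molecule counts as an ideal gas at 1 atm and 298.15 K; two freely moving molecules have become one body at the saddle point, which trades translation and rotation for vibration, and the free energy counts this trade where the electronic energy does not.

In electronic energy one finds a barrier of 15.1 kcal/mol for the nitro member and of 8.0 kcal/mol for the methyl member; between the two lies a gap of 7.1 kcal/mol, the methyl member being the lower.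

In free energy the calculation gives 26.0 kcal/mol for the nitro member and 18.5 kcal/mol for the methyl member, a gap of 7.5 kcal/mol with the methyl member as the lower.

Going from electronic energy to free energy, the barrier of the nitro member moves by +10.9 kcal/mol, that of the methyl member by +10.5 kcal/mol; the methyl member's barrier less the nitro member's makes a gap of -7.1 kcal/mol before the change and of -7.5 kcal/mol after, a move of 0.4 kcal/mol.

For the 551 pairs counted in this class, which 404 reactions make up, a barrier's move has a median size of 10.9 kcal/mol, a gap's move one of 0.3 kcal/mol, and eight of ten gaps move by no more than 0.8 kcal/mol; of the 390 pairs whose gap is called in electronic energy, the order is kept in free energy by 361, turned round by none and too close to call for 29; this pair is one of those counted.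

With a further pair of the class in view, the gap in free energy is usually found within 0.8 kcal/mol of the gap in electronic energy; the barriers themselves move at least twice as far: 10.9 kcal/mol in the median against 0.3 kcal/mol; these numbers leave aside how near the harmonic treatment comes to the truth.

Here the gap moves by 0.4 kcal/mol and so lies within the 0.8 kcal/mol that eight of ten keep; the methyl member has the lower barrier in electronic energy and in free energy alike: the order holds.

How often such an estimate holds was counted on some computed cases of the class; for further cases it may hold less often.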